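The forecaster saw the two structures, the bonds that change, the level and the medium, and it saw no number of the calculation. The step as drawn is `CC[C:5]#[N+:1][O-:2].C/[CH:6]=[CH:3]/[N+](=O)[O-]>>CC[C:5]1=[N:1][O:2][C@@H:3]([N+](=O)[O-])[C@@H:6]1C`.

As drawn, from left to right, this step is a 1,3-dipolar cycloaddition of a nitrile oxide to an alkene.

Partner A is `CC[C:5]#[N+:1][O-:2]`, which bears N1, O2 and C5, and partner B is `C/[CH:6]=[CH:3]/[N+](=O)[O-]`, which bears C3 and C6. C5 carries the ethyl group, C3 the nitro group and C6 the methyl group. C5-C6 and O2-C3 form, and a ring of five atoms closes through C5, N1, O2, C3 and C6. C6-C3 drops to a single bond, and C5-N1 drops from a triple to a double bond.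

How long should the forming bonds be at the transition state? The forecaster reasoned that the carbon-carbon bond would be the stronger contact. It expected that bond to form ahead of the carbon-oxygen bond. It reasoned that the nitro group would enhance this difference, so C5-C6 should be noticeably shorter than O2-C3 at the transition state.

Should the transition state come early or late? The forecaster reasoned that the step would be strongly exothermic. Two sigma bonds would form at the cost of two pi bonds, and the forecaster concluded that the transition state should come early.

How high should the barrier be? The forecaster thought that the nitro group would lower the orbital energies of the alkene. That should narrow the frontier gap and ease the barrier. The methyl group on C6 should offset part of that activation, and the ethyl group on C5 was thought to matter little.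

What does the calculated saddle point look like? The optimised structure has a C5-C6 distance of 2.09 Å at the transition state. The forecast of 2.20 Å for C5-C6 came out 0.11 Å too long, which counts as a hit. At the other end of partner A, the structure shows an O2-C3 distance of 2.32 Å, and the forecast of 2.50 Å for O2-C3 came out 0.18 Å too long. The finished ring has a C5-C6 distance of 1.52 Å at the product end of the path and an O2-C3 distance of 1.40 Å.

The next question concerns the state of the bonds at the saddle point. Bond orders are Wiberg bond orders in the IAO basis and charges are IAO charges, at B3LYP-D3(BJ)/def2-SVP. The bond order of C5-C6 at the transition state, 0.36, is larger than that of O2-C3, 0.21. Among the bonds already present, the saddle point shows C5-N1 with a bond order of 2.07 at the transition state, C6-C3 with a bond order of 1.53 and N1-O2 with a bond order of 1.42. C5-C6 has made 36% of its change in bond order, and O2-C3 has made 21% of its change in bond order. On average the two forming bonds stand at 29% of their change in bond order. The blind forecast that the transition state would be early holds: this is an early transition state.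

What moves at the saddle point? The structure has a single imaginary frequency of 419i cm-1. Of the stretching of the two forming bonds in the imaginary mode, C5-C6 makes up 71%. Along the path the bonds change in one stage. Along the path O2-C3 lags behind C5-C6.

What does the step cost? The level is B3LYP-D3(BJ)/def2-TZVP//B3LYP-D3(BJ)/def2-SVP in the gas phase, the energies are given in electronic energy and a barrier is counted from the separated molecules, unless something else is named. For the step as a whole the calculation has a reaction energy that comes to -36.2 kcal/mol in electronic energy between the separate, relaxed molecules of the two sides at B3LYP-D3(BJ)/def2-TZVP//B3LYP-D3(BJ)/def2-SVP in the gas phase. The electronic distortion energy of partner B at B3LYP-D3(BJ)/def2-SVP in the gas phase, 7.2 kcal/mol, is smaller than that of partner A, 19.3 kcal/mol. The two distorted partners then meet with an electronic interaction energy of -18.6 kcal/mol between the two distorted partners at the transition state at B3LYP-D3(BJ)/def2-SVP in the gas phase. The 19.3 kcal/mol of electronic energy to distort partner A, the 7.2 kcal/mol of electronic energy to distort partner B and the electronic interaction energy of -18.6 kcal/mol between them add up to the barrier of 7.9 kcal/mol in electronic energy above the separated molecules at B3LYP-D3(BJ)/def2-SVP in the gas phase. The climb of the step comes out as an 11.3 kcal/mol barrier in electronic energy above the separated molecules at B3LYP-D3(BJ)/def2-TZVP//B3LYP-D3(BJ)/def2-SVP in the gas phase. The blind forecast of 11.0 kcal/mol for the barrier in electronic energy above the separated molecules at B3LYP-D3(BJ)/def2-TZVP//B3LYP-D3(BJ)/def2-SVP in the gas phase came out 0.3 kcal/mol too low, which counts as a hit. B3LYP-D3(BJ)/def2-TZVP puts this step's reaction energy too high: on the same geometries ωB97M-V/def2-TZVP gives -48.1 kcal/mol. ωB97M-V/def2-TZVP also gives this step a barrier of 12.9 kcal/mol, though it may overshoot there.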